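`C/[CH:5]=[N+:1](/C)[O-:4].C[C:8](C)=[CH:3]C(F)(F)F`

Both reactions start from the same molecule, `C/[CH:5]=[N+:1](/C)[O-:4]`, and in both it meets an alkene with two methyl groups on C8 and a single hydrogen beside the varied group on C3. The drawn change of bonds is shared too, written out for the trifluoromethyl member: `C/[CH:5]=[N+:1](/C)[O-:4].C[C:8](C)=[CH:3]C(F)(F)F>>C[C@@H:5]1[N:1](C)[O:4][C@@H:3](C(F)(F)F)[C:8]1(C)C`. Two bonds form, C5-C8 and O4-C3. C5-N1 drops to a single bond, and C8-C3 drops to a single bond. The product holds a ring of five atoms: C5, N1, O4, C3 and C8.

What differs? Only the group on C3: the trifluoromethyl group in `C[C:8](C)=[CH:3]C(F)(F)F`, the trifluoroacetyl group in `C[C:8](C)=[CH:3]C(=O)C(F)(F)F`. The change sits directly on an atom that takes a new bond. The trifluoroacetyl group attaches a carbonyl carbon to C3, and the trifluoromethyl group attaches a carbon bearing three fluorines. What does that do to the barrier? What happens at O4-C3, and what at C5-C8, the bond that forms at the neighbouring carbon?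

The barrier comes before the bonds. Unless the sentence names something else, read every energy as electronic energy at ωB97M-V/def2-TZVP on geometries from B3LYP-D3(BJ)/def2-SVP in the gas phase and every barrier as measured from the separated molecules. In the calculation, going from the trifluoromethyl member to the trifluoroacetyl member lowers the barrier in electronic energy above the separated molecules at ωB97M-V/def2-TZVP//B3LYP-D3(BJ)/def2-SVP in the gas phase by 4.8 kcal/mol, from 20.8 kcal/mol to 16.0 kcal/mol. How far does this hang on the method? The calculation adds that the barrier in electronic energy above the separated molecules at B3LYP-D3(BJ)/def2-SVP in the gas phase for the trifluoromethyl member, 13.3 kcal/mol, is higher than that for the trifluoroacetyl member, 9.3 kcal/mol.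

Now the transition states themselves. At each one the reacting atoms form a ring of five atoms, endo, and the trifluoroacetyl member is s-cis at its carbonyl group. The transition state is central in both members. Charges are IAO charges and bond orders are Wiberg bond orders in the IAO basis, at B3LYP-D3(BJ)/def2-SVP.

The group stands on C3. The next bond to ask about is O4-C3, and the question is how far it has come. In the computed structures, the share of its change in bond order that O4-C3 has made at the transition state of the trifluoromethyl member, 38%, is larger than that at the transition state of the trifluoroacetyl member, 26%.

And the bond at C8? For C5-C8 the calculation has it that the share of its change in bond order that C5-C8 has made at the transition state of the trifluoroacetyl member, 58%, is larger than that at the transition state of the trifluoromethyl member, 45%. How do the two new bonds stand against each other within the trifluoroacetyl member? Here C5-C8 is further along than O4-C3 at the transition state of the trifluoroacetyl member.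

What charge sits on the reacting atoms? At the atoms of O4-C3, the charge on C3 at the transition state of the trifluoromethyl member, -0.15 e, is more positive than that at the transition state of the trifluoroacetyl member, -0.18 e, and the charge on O4 at the transition state of the trifluoroacetyl member, -0.37 e, is more positive than that at the transition state of the trifluoromethyl member, -0.41 e. At the atoms of C5-C8, the charge on C8 at the transition state of the trifluoromethyl member, 0.00 e, is more negative than that at the transition state of the trifluoroacetyl member, 0.05 e, while the charge on C5 at the transition state of the trifluoromethyl member, -0.03 e, and that at the transition state of the trifluoroacetyl member, -0.02 e, are about the same.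

Where does the step end? For the two products, the calculation finds that the reaction energy in electronic energy between the separate, relaxed molecules of the two sides at ωB97M-V/def2-TZVP//B3LYP-D3(BJ)/def2-SVP in the gas phase for the trifluoromethyl member, -30.0 kcal/mol, is lower than that for the trifluoroacetyl member, -25.9 kcal/mol.

Does the share of its change in bond order at C5-C8 go along with the barrier in this pair?

In this pair the lower barrier in electronic energy above the separated molecules at ωB97M-V/def2-TZVP//B3LYP-D3(BJ)/def2-SVP in the gas phase goes with the larger share of its change in bond order that C5-C8 has made at the transition state.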